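`COC(OC)[C:4](=O)[O:5]/[CH:2]=[CH:6]\[CH:3]=[N:7]\C>>COC(OC)[C:4](=O)[N:7](C)/[CH:3]=[CH:6]\[CH:2]=[O:5]`

`C[Si](C)(C)C[C:4](=O)[O:5]/[CH:2]=[CH:6]\[CH:3]=[N:7]\C>>C[Si](C)(C)C[C:4](=O)[N:7](C)/[CH:3]=[CH:6]\[CH:2]=[O:5]`

The two reactions shown share their class: either one, taken from left to right as drawn, is a 1,5-shift of an acyl group from oxygen to nitrogen.

One thing differs between the two drawings: the dimethoxymethyl member has a dimethoxymethyl group on C4, and the (trimethylsilyl)methyl member has a (trimethylsilyl)methyl group there. On the left-hand side of each reaction stands an open-chain ester: C4 is its carbonyl carbon, and O5 ties it to a chain of C2, C6 and C3 that ends in an imine, with a methyl group on the nitrogen N7. On the right-hand side stands an amide, with C4 on N7, and the chain now ends at C2 as an aldehyde whose oxygen is O5. As drawn, N7-C4 forms and O5-C4 breaks. C3-C6 and C2-O5 each rise to a double bond, while N7-C3 and C6-C2 each drop to a single bond. The changed group sits directly on C4 on both sides of both reactions, so it stands on an atom whose bonds change. Its carbon is bonded to C4, and the two oxygens of the dimethoxymethyl group and the silicon of the (trimethylsilyl)methyl group stand on that carbon.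

Lower means further towards the negative; at 1.0 kcal/mol or less apart, two reaction energies are too close to call; in the solvent model no structure is relaxed again: reactants and products stand as optimised in the gas phase; both reaction energies are defined alike: the difference between the reactant and the product, each at its lowest located minimum, with the left-hand side subtracted; the reaction energies compared are electronic ones, from the single level B3LYP-D3(BJ)/def2-SVP.

The dimethoxymethyl member has a reaction energy of -12.1 kcal/mol in the gas phase, the (trimethylsilyl)methyl member one of -6.1 kcal/mol: a difference of 6.0 kcal/mol, and the dimethoxymethyl member lies lower.

For the reaction energy in a conductor-like polarizable continuum model of toluene the calculation returns -13.1 kcal/mol for the dimethoxymethyl member and -8.0 kcal/mol for the (trimethylsilyl)methyl member: the dimethoxymethyl member is lower in reaction energy by 5.1 kcal/mol.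

Subtracting the dimethoxymethyl member's reaction energy from the (trimethylsilyl)methyl member's gives the energy of a formal exchange: the (trimethylsilyl)methyl member's reaction forwards, the dimethoxymethyl member's backwards.

The shifts from the gas phase to the conductor-like model of toluene are -1.0 kcal/mol (the dimethoxymethyl member) and -1.9 kcal/mol (the (trimethylsilyl)methyl member); with its sign, the difference is +6.0 kcal/mol before and +5.1 kcal/mol after the change, 0.9 kcal/mol apart.

For 168 pairs from 147 reactions of the class, the median shift of a reaction energy is 1.0 kcal/mol in size, the median change of a difference 0.6 kcal/mol; eight in ten differences change by 1.2 kcal/mol or less; ranking is possible in the gas phase for 107 pairs: in the conductor-like model of toluene the ranking comes out the same in 95, opposite in none, too close to call in 12; this pair was itself counted.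

If the pair is a new one of this class, estimate the difference in the conductor-like model of toluene by the one in the gas phase; eight times out of ten the two lie within 1.2 kcal/mol; the ranking is kept in 95 of 107 ranked pairs; for a single reaction energy the median shift is 1.0 kcal/mol, above the difference's 0.6 kcal/mol yet under two times that; the 1.2 kcal/mol reflects how the differences scatter, not how accurate the continuum model is.

The rule, applied to this pair, misses by 0.9 kcal/mol, within the 1.2 kcal/mol allowed; the ranking is the same both times: the dimethoxymethyl member lies lower in the gas phase and in the conductor-like model of toluene.

How often such an estimate holds was counted on some computed cases of the class; for further cases it may hold less often.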